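`CC/[CH:8]=[CH:1]/[CH:6]=[O:4].CC(C)O[CH:5]=[CH2:3]`

I take the drawing first. An ethyl group sits on C8 in `CC/[CH:8]=[CH:1]/[CH:6]=[O:4]`, and C6 carries O4 as an aldehyde oxygen. C1 stands between C8 and C6. An isopropoxy group sits on C5 in `CC(C)O[CH:5]=[CH2:3]`, and C3 is a methylene end. The drawn product is `CC[C@@H:8]1[CH:1]=[CH:6][O:4][C@@H:5](OC(C)C)[CH2:3]1`.

Now the bonds. C8-C3 forms. O4-C5 forms. So two new bonds close a ring, and that ring has six atoms as drawn. C3-C5 drops to a single bond. C6-O4 drops to a single bond. C8-C1 drops to a single bond. C1-C6 rises to a double bond. I have the full list, and I move on.

The step drawn here, read from left to right, is a hetero-Diels-Alder reaction of a heterodiene with an alkene.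

From the structures, the forecaster reasoned that the alkoxy group on C5 would push electron density onto C3. It expected C3 to be the nucleophilic end of that partner. It expected C8 to be electron-poor. The forecaster thought that bonding would begin where nucleophile meets electrophile. C8-C3 should therefore form first, and O4-C5 should lag. The forecaster concluded that the path would run in one stage through one transition state. It pictured an electron-rich partner meeting an electron-poor one, and it judged that the transition state should be early. It also guessed a height for the barrier.

I want energies now. Here the level is B3LYP-D3(BJ)/def2-SVP in the gas phase, energies are told in electronic energy and a barrier is measured from the complex of the two partners, save where something else is named. I want bond orders too. The bond orders are of Wiberg's kind, in the IAO basis.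

On the climb I look at C8-C3 and O4-C5. The point at 26% of the stretch of the path in which the bonds change has an electronic energy at B3LYP-D3(BJ)/def2-SVP in the gas phase of 14.7 kcal/mol above the complex of the two partners, with 2.26 Å for C8-C3 (bond order 0.24), 2.47 Å for O4-C5 (0.09).

Where does the transition state lie? The transition state is reached at 41% of the stretch of the path in which the bonds change. The blind forecast that the transition state would be early holds: the two forming bonds have made 35% of their change in bond order at the transition state, on average: by that measure (under 40% early, over 60% late) it is early; where it lies on the way, in per cent of the stretch, is another measure.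

How high is the barrier? The calculation gives a 22.0 kcal/mol barrier at ωB97M-V/def2-TZVP//B3LYP-D3(BJ)/def2-SVP in the gas phase, in electronic energy, above the complex of the two partners. The path itself has a 17.5 kcal/mol barrier at B3LYP-D3(BJ)/def2-SVP in the gas phase, in electronic energy, above the complex of the two partners. The blind forecast of 22.0 kcal/mol for the barrier in electronic energy above the complex of the two partners at B3LYP-D3(BJ)/def2-SVP in the gas phase proved 4.5 kcal/mol too high.

Do the two new bonds change together or one after the other? The blind forecast that C8-C3 would change before O4-C5 along the path holds: along the path O4-C5 lags behind C8-C3. I pin each bond down. C8-C3 reaches half of its change at 41% of the stretch of the path in which the bonds change. O4-C5 reaches half of its change at 68% of that stretch.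

How many stages does the path have? The blind forecast that the path would run in one stage holds: the path has a single stage.

I go on along the path and check O4-C5 and C8-C3 once more. The point at 97% of the stretch of the path in which the bonds change has an electronic energy at B3LYP-D3(BJ)/def2-SVP in the gas phase of 13.7 kcal/mol below the complex of the two partners, with 1.54 Å for C8-C3 (bond order 0.98), 1.57 Å for O4-C5 (0.81). At 97% of that stretch the path is not yet at its end: the energy there lies 12.2 kcal/mol above the minimum at the product end of the path. The whole step comes to a -25.9 kcal/mol reaction energy at B3LYP-D3(BJ)/def2-SVP in the gas phase, in electronic energy, between the minima at the two ends of the path.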